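The bonds that have to be made and broken carry their atom labels in the reaction as drawn: `C=C[C:6]#[N+:9][O-:4].O=C1C=C(F)C(=O)[CH:7]=[CH:2]1>>C=C[C:6]1=[N:9][O:4][C@H:7]2C(=O)C(F)=CC(=O)[C@@H:2]12`. As drawn, from left to right, this step is a 1,3-dipolar cycloaddition of a nitrile oxide to an alkene.

Two bonds form, C6-C2 and O4-C7, and no bond breaks as drawn; the other changes are changes of bond order. The nitrile oxide is `C=C[C:6]#[N+:9][O-:4]`. Its reacting end is the run of atoms C6, N9 and O4. C6 is joined to N9 by a triple bond, and it carries a vinyl group as its one other substituent, with no hydrogen. N9 carries a formal plus charge. O4 is joined to N9 by a single bond and carries a formal minus charge.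

The alkene is `O=C1[CH:2]=[CH:7]C(=O)C(F)=C1`, a benzoquinone with one fluorine on its ring. The six-membered ring holds two carbonyl carbons, separated on each side by two ring carbons, so there are two ring double bonds. One of them is C2-C7, with one hydrogen on C2 and one on C7. The other has fluorine on one carbon and hydrogen on the other, and it stays out of the list of changing bonds. The two ends of C2-C7 differ as drawn: C7 is bonded to the carbonyl carbon whose other ring neighbour bears the fluorine, while C2 is bonded to the carbonyl carbon whose other ring neighbour bears hydrogen.

C6-N9 drops to a double bond and C2-C7 drops to a single bond. N9-O4 is drawn single on both sides of the arrow, and N9 and O4 are drawn without formal charges in the product. What is new in `C=C[C:6]1=[N:9][O:4][C@H:7]2C(=O)C(F)=CC(=O)[C@@H:2]12` is a five-membered ring of C6, N9, O4, C7 and C2, fused to the six-membered ring along C2-C7. C2 now bears C6 and C7 bears O4, each with its hydrogen and a defined configuration as drawn, and C6 bears the vinyl group.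

B3LYP-D3(BJ)/def2-SVP for energies, geometries and harmonic frequencies alike, ideal gases at 298.15 K and 1 atm each; in this class two molecules meet at the saddle point, and barriers count from the separated molecules. A Gibbs free energy of activation adds to the electronic barrier the changes in zero-point energy, thermal enthalpy and, times minus the temperature, entropy. In electronic energy 3.7 kcal/mol, in free energy 17.6 kcal/mol: this reaction's correction comes to +13.9 kcal/mol. Two molecules become one unit at the saddle point, so free motion turns into vibration: the entropy term alone comes to +13.5 kcal/mol. In the 1,460 reactions counted for this class the median correction is +13.2 kcal/mol, four in five from +11.6 kcal/mol to +14.5 kcal/mol; here it lies inside that range. What to try on a further reaction of the class: add 13.2 kcal/mol, allow a margin of 1.6 kcal/mol; at least four cases in five stayed inside that. Here: 16.9 kcal/mol by the sum, 17.6 kcal/mol by the calculation: 0.7 kcal/mol apart, inside the margin.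

How often such an estimate holds was counted on some computed cases of the class; for further cases it may hold less often.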